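`Brc1c[c:2]([O:3][CH2:4][CH:9]=[CH2:8])[cH:7][cH:11][cH:1]1`

You have to make C7-C8 and you have to break O3-C4. Where do those atoms sit? Look at the reactant, `Brc1c[c:2]([O:3][CH2:4][CH:9]=[CH2:8])[cH:7][cH:11][cH:1]1`. O3 joins the ring carbon C2 to the methylene carbon C4, C4 is bonded to C9, and C9 carries a double bond to the terminal carbon C8. C7 is a ring carbon next to C2, and bromine stands on a ring carbon bonded to C1. So the chain C7, C2, O3, C4, C9, C8 runs over six atoms, and its two ends are the atoms of the new bond. As drawn, from left to right, this step is a Claisen-type [3,3]-sigmatropic rearrangement of an allyl vinyl or allyl aryl ether, sulfide or amine.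

What happens to the other bonds? Read them off the product, `BrC1=C[C:2](=[O:3])[C@H:7]([CH2:8][CH:9]=[CH2:4])[CH:11]=[CH:1]1`. C2-O3 rises to a double bond, C4-C9 rises to a double bond, and C9-C8 drops to a single bond. In the ring, C7-C2 drops to a single bond, C7-C11 drops to a single bond, and C11-C1 rises to a double bond. C7 now bears a hydrogen and the three-carbon chain, attached through C8, with C4 as the terminal carbon.

The saddle point and the minima on both sides were optimised at B3LYP-D3(BJ)/def2-SVP in the gas phase. At that saddle point, six of the eight labelled atoms form a ring, a boat, and a bond that changes lies outside it. Every other level here is a single point on those geometries. So what does the barrier come to? And how far does that number differ from level to level?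

What follows is electronic energy at B3LYP-D3(BJ)/def2-SVP in the gas phase wherever nothing else is named, with each barrier counted from the reactant at its lowest located minimum.

You will meet five other levels, the shifts first and the barriers after them. Take the first, and in electronic energy in the gas phase, the change from B3LYP-D3(BJ)/def2-SVP to B3LYP/def2-SVP//B3LYP-D3(BJ)/def2-SVP raises the barrier, counted from the reactant at its lowest located minimum, by 3.2 kcal/mol. Now the second, where in electronic energy in the gas phase, the change from B3LYP-D3(BJ)/def2-SVP to M06-2X/6-31G(d)//B3LYP-D3(BJ)/def2-SVP raises the barrier, counted from the reactant at its lowest located minimum, by 9.1 kcal/mol. At the third, in electronic energy in the gas phase, the change from B3LYP-D3(BJ)/def2-SVP to PBE0-D3(BJ)/def2-TZVP//B3LYP-D3(BJ)/def2-SVP raises the barrier, counted from the reactant at its lowest located minimum, by 2.0 kcal/mol. What of the remaining two? In electronic energy in the gas phase, the change from B3LYP-D3(BJ)/def2-SVP to ωB97M-V/def2-TZVP//B3LYP-D3(BJ)/def2-SVP raises the barrier, counted from the reactant at its lowest located minimum, by 7.1 kcal/mol. And for the fifth, in electronic energy in the gas phase, the change from B3LYP-D3(BJ)/def2-SVP to ωB97X-D/def2-TZVP//B3LYP-D3(BJ)/def2-SVP raises the barrier, counted from the reactant at its lowest located minimum, by 6.7 kcal/mol.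

How high is the barrier itself, in that same order of levels? The barrier in electronic energy above the reactant at its lowest located minimum in the gas phase, always with the saddle point and the minima on both sides as optimised at B3LYP-D3(BJ)/def2-SVP, comes to 37.5 kcal/mol at B3LYP-D3(BJ)/def2-SVP, 40.7 kcal/mol at B3LYP/def2-SVP, 46.6 kcal/mol at M06-2X/6-31G(d), 39.5 kcal/mol at PBE0-D3(BJ)/def2-TZVP, 44.6 kcal/mol at ωB97M-V/def2-TZVP and 44.2 kcal/mol at ωB97X-D/def2-TZVP.

Now the reaction energies, in the same order, starting from the level of the geometry. The step carries a reaction energy in electronic energy between the separate, relaxed molecules of the two sides at B3LYP-D3(BJ)/def2-SVP in the gas phase that comes to 9.9 kcal/mol. Next stands a reaction energy in electronic energy between the separate, relaxed molecules of the two sides at B3LYP/def2-SVP//B3LYP-D3(BJ)/def2-SVP in the gas phase that comes to 10.6 kcal/mol. Then comes a reaction energy in electronic energy between the separate, relaxed molecules of the two sides at M06-2X/6-31G(d)//B3LYP-D3(BJ)/def2-SVP in the gas phase that comes to 11.8 kcal/mol. The fourth entry is a reaction energy in electronic energy between the separate, relaxed molecules of the two sides at PBE0-D3(BJ)/def2-TZVP//B3LYP-D3(BJ)/def2-SVP in the gas phase that comes to 9.0 kcal/mol. The fifth is a reaction energy in electronic energy between the separate, relaxed molecules of the two sides at ωB97M-V/def2-TZVP//B3LYP-D3(BJ)/def2-SVP in the gas phase that comes to 8.8 kcal/mol. The sixth is a reaction energy in electronic energy between the separate, relaxed molecules of the two sides at ωB97X-D/def2-TZVP//B3LYP-D3(BJ)/def2-SVP in the gas phase that comes to 8.4 kcal/mol.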